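In `CC[C:1]#[N+:8][O-:5].CO[C:2]#[C:9]C>>CC[c:1]1[n:8][o:5][c:2](OC)[c:9]1C`, two bonds have to be made: C1-C9 and O5-C2. The step drawn here, read from left to right, is a 1,3-dipolar cycloaddition of a nitrile oxide to an alkyne. The first partner, `CC[C:1]#[N+:8][O-:5]`, carries an ethyl group on C1; C1 is triply bonded to N8, which bears a formal positive charge, and N8 is bonded to O5, which bears a formal negative charge. The second partner, `CO[C:2]#[C:9]C`, has a triple bond between C2 and C9, with a methoxy group on C2 and a methyl group on C9. C1 is joined to C9 and O5 to C2, so the methoxy group ends up next to O5 in the product. The product, `CC[c:1]1[n:8][o:5][c:2](OC)[c:9]1C`, holds a five-membered ring of C1, N8, O5, C2 and C9, and both drawn triple bonds now lie inside that ring. At the transition state the reacting atoms form a ring of five atoms.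

How high does this saddle point lie above the two separated molecules? Does its height stay the same when the level of theory changes and the geometries do not? And where does the step end?

The setting, unless another is named: electronic energy, ωB97M-V/def2-TZVP//B3LYP-D3(BJ)/def2-SVP, the gas phase, with a barrier measured from the separated molecules. For this saddle point the calculation gives a 15.8 kcal/mol barrier in electronic energy above the separated molecules at ωB97M-V/def2-TZVP//B3LYP-D3(BJ)/def2-SVP in the gas phase. The same structures can now be taken through the other levels. Computed side by side, on the geometries optimised at B3LYP-D3(BJ)/def2-SVP, the saddle point's and those of the minima on both sides, the barrier in electronic energy above the separated molecules in the gas phase comes to 10.8 kcal/mol at B3LYP-D3(BJ)/def2-SVP, 13.5 kcal/mol at B3LYP-D3(BJ)/def2-TZVP, 14.8 kcal/mol at M06-2X/6-31G(d), 15.1 kcal/mol at ωB97X-D/def2-SVP and 15.8 kcal/mol at ωB97M-V/def2-TZVP. The level that produced the geometries serves as the reference for three comparisons. To begin with, from B3LYP-D3(BJ)/def2-SVP to B3LYP-D3(BJ)/def2-TZVP//B3LYP-D3(BJ)/def2-SVP the barrier, counted from the separated molecules, rises by 2.7 kcal/mol; both barriers are in electronic energy in the gas phase. Next, from B3LYP-D3(BJ)/def2-SVP to M06-2X/6-31G(d)//B3LYP-D3(BJ)/def2-SVP the barrier, counted from the separated molecules, rises by 4.0 kcal/mol; both barriers are in electronic energy in the gas phase. Finally, from B3LYP-D3(BJ)/def2-SVP to ωB97X-D/def2-SVP//B3LYP-D3(BJ)/def2-SVP the barrier, counted from the separated molecules, rises by 4.3 kcal/mol; both barriers are in electronic energy in the gas phase.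

That leaves the far end of the path, the closed ring. The step has a reaction energy that comes to -82.0 kcal/mol in electronic energy between the minima at the two ends of the path at B3LYP-D3(BJ)/def2-SVP in the gas phase. The calculation finds a reaction energy that comes to -87.8 kcal/mol in electronic energy between the minima at the two ends of the path at ωB97M-V/def2-TZVP//B3LYP-D3(BJ)/def2-SVP in the gas phase.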